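The bonds to make and break in `C[S@@:9](=O)[O:4][CH2:7][C:5](c1ccccc1Cl)=[CH2:6]>>C[S:9](=O)([CH2:6][C:5](c1ccccc1Cl)=[CH2:7])=[O:4]` are C6-S9, which forms, and C7-O4, which breaks.

As drawn, from left to right, this step is a [2,3] rearrangement of an allyl sulfinate to an allyl sulfone.

What does the reactant carry at these atoms? S9 bears a methyl group, a terminal oxygen and O4, and the drawing gives S9 a defined configuration. O4 links S9 to the methylene carbon C7. C7 is attached to C5, which bears a chlorophenyl ring with its chlorine ortho to C5. C5 is double-bonded to the terminal methylene carbon C6.

Which atoms take part at the saddle point? There the reacting atoms S9, O4, C7, C5 and C6 form a ring of five atoms.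

What is new in the product? S9 is bonded to C6 and bears two doubly bonded oxygens, O4 being one of them. O4-S9 rises to a double bond. C6-C5 drops to a single bond, and C5-C7 rises to a double bond, which makes C7 the new terminal methylene carbon.

Counted from the reactant at its lowest located minimum: electronic energies, gas phase, geometries from B3LYP-D3(BJ)/def2-SVP throughout.

This step's barrier is 35.9 kcal/mol at B3LYP-D3(BJ)/def2-SVP and 38.0 kcal/mol at ωB97M-V/def2-TZVP: it moves by +2.1 kcal/mol. Of its class 98 steps are computed alike: for them that move has a median of +0.7 kcal/mol, and eight of ten lie between -0.7 kcal/mol and +1.6 kcal/mol: this step lies over the upper end of that span. In size the class's median move, +0.7 kcal/mol, stays under the allowance, so the allowance matters more; what carries over to a next step computed alike is the barrier at B3LYP-D3(BJ)/def2-SVP plus the class's median, with an allowance of 1.4 kcal/mol, as an estimate of the barrier at ωB97M-V/def2-TZVP: in eight of ten cases or more a counted step stayed within the allowance. With nothing added this step's barriers at B3LYP-D3(BJ)/def2-SVP and at ωB97M-V/def2-TZVP lie 2.1 kcal/mol apart; the sum comes to 36.6 kcal/mol with the median, 1.4 kcal/mol away: within the allowance; that allowance is the span's longer side from the median: a step can lie beyond the end nearer the median and within the allowance. The 98 steps counted include this step.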